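In `C[C:6]#[N+:7][N-:1][C:2](C(F)F)=[CH2:8]>>C[C:6]1=[N:7][N:1]=[C:2](C(F)F)[CH2:8]1` the new bond C6-C8 has to be made, C6-N7 drops to a double bond and C2-C8 drops to a single bond. The step drawn here, read from left to right, is a 1,5-electrocyclisation of an N-vinyl nitrile imine.

What is the reactant as drawn? It is an open chain that runs C6, N7, N1, C2, C8, with a substituent at each of two carbons. C6 bears a methyl group and is triply bonded to N7. N7 carries the formal positive charge and N1 the formal negative charge, and these two nitrogens are joined by a single bond. N1 is singly bonded to C2 on its other side. C2 bears a difluoromethyl group and a double bond to C8, and C8 is a methylene end with two hydrogens.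

Which atoms have to meet? The two ends of the chain do. C6, the carbon with the methyl group, and C8, the methylene end, are joined by the new bond C6-C8.

What becomes of the atoms in the middle of the chain? N1-C2 rises to a double bond. The nitrogen-nitrogen link is drawn single on both sides of the arrow.

What is new in the product? `C[C:6]1=[N:7][N:1]=[C:2](C(F)F)[CH2:8]1` is a neutral five-membered ring, closed by the bond between the two chain ends, and it holds two carbon-nitrogen double bonds. The formal charges of the open chain are gone, and C8 is now the one ring atom that bears hydrogens.

Gas phase, electronic energies, barriers from the reactant at its lowest located minimum; the geometries come from B3LYP-D3(BJ)/def2-SVP.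

19.9 kcal/mol at B3LYP/def2-SVP, 18.6 kcal/mol at B3LYP-D3(BJ)/def2-SVP: this step's barrier moves by -1.3 kcal/mol between the two. Of its class 100 steps are computed alike: for them that move has a median of -1.5 kcal/mol, and eight of ten lie between -2.0 kcal/mol and -0.7 kcal/mol: this step lies inside that span. For a next step of this class computed alike: add the class's median to the barrier at B3LYP/def2-SVP and allow for 0.8 kcal/mol: in eight of ten or more of these steps the sum lay that near the barrier at B3LYP-D3(BJ)/def2-SVP. For this step too the sum came within the allowance: 18.4 kcal/mol, 0.2 kcal/mol from its barrier at B3LYP-D3(BJ)/def2-SVP; with nothing added the two barriers lie 1.3 kcal/mol apart; this step is itself among the 100 steps counted.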